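To make and to break in `[H]/[N:6]=[C:8](/C)[CH2:2][CH:3](O)[NH2:1]>>[H]/[N:1]=[CH:3]\O.C[C:8]([NH2:6])=[CH2:2]`: N6-H1 forms, N1-H1 and C3-C2 break. In this step a hydrogen-nitrogen bond forms, a carbon-carbon bond breaks, a hydrogen-nitrogen bond breaks, a carbon-carbon single bond becomes a double bond, a carbon-nitrogen single bond becomes a double bond and a carbon-nitrogen double bond becomes a single bond; the steps of its class, steps that start from one molecule, taken from a public data set and computed anew, all share this pattern of bonds between the same elements. Of a structure only the changing bonds, and which of them have an atom in common, decide on membership; 10 non-hydrogen atoms is the largest member's size. One molecule goes in, an open chain. At one end of the chain sits the imine nitrogen N6, which carries a single hydrogen and is double-bonded to C8. C8 carries a methyl group and is joined to the methylene carbon C2. C2 is joined to C3, and C3 bears a hydroxyl group, one hydrogen and the amino nitrogen N1. N1 holds two hydrogens, and H1 is one of them. H1 has to pass from N1 to N6. At the saddle point the reacting atoms form a ring of six atoms: N6, C8, C2, C3, N1 and H1. Two molecules come out. In one of them, C3-N1 rises to a double bond; N1 bears one hydrogen, and C3 bears the hydroxyl group and one hydrogen. In the other, an enamine, C2-C8 rises to a double bond and C8-N6 drops to a single bond; C2 is now a methylene end, C8 bears the methyl group and N6, and N6 bears two hydrogens, the former H1 among them. Geometries from B3LYP-D3(BJ)/def2-SVP; on them electronic energies in the gas phase, barriers from the minimum at the reactant end of the path. 49.7 kcal/mol at M06-2X/def2-TZVP, 51.5 kcal/mol at ωB97M-V/def2-TZVP: this step's barrier moves by +1.8 kcal/mol between the two. The class's own record, 46 steps computed alike: a median move of +1.7 kcal/mol, eight of ten from +1.1 kcal/mol to +2.3 kcal/mol: this step lies inside that span. Add the class's median to a barrier at M06-2X/def2-TZVP: in eight of ten or more of these steps the sum lay within 0.6 kcal/mol of the barrier at ωB97M-V/def2-TZVP; on a next step of the class allow for as much. This step's own barriers, 49.7 kcal/mol at M06-2X/def2-TZVP and 51.5 kcal/mol at ωB97M-V/def2-TZVP, differ by 1.8 kcal/mol; the sum with the median, 51.4 kcal/mol, is 0.1 kcal/mol off, within the allowance. This step is one of the 46 steps counted.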